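`COC(=O)[C:7]1=[C:2](C(F)(F)F)[N:8](C)[C:10](=[O:1])[C:4]1=O>>COC(=O)[C:7](/[C:2](C(F)(F)F)=[N:8]/C)=[C:4]=O.[C-:10]#[O+:1]`

`COC(=O)[C:7]1=[C:2](OC(C)C)[N:8](C)[C:10](=[O:1])[C:4]1=[O:3]>>COC(=O)[C:7](/[C:2](OC(C)C)=[N:8]/C)=[C:4]=[O:3].[C-:10]#[O+:1]`

Taken from left to right as drawn, the one reaction is a loss of carbon monoxide from a pyrrole-2,3-dione to an imidoylketene and so is the other.

Same in the trifluoromethyl member and the isopropoxy member: the left-hand side is one molecule, the right-hand side two. On the left stands a five-membered ring of four carbons and one nitrogen. In labels, C7 carries the methyl ester, C2 is double-bonded to C7, N8 carries a methyl group, and C10 and C4 are the two neighbouring ring carbonyl carbons, with O1 on C10. On the right stand carbon monoxide, made of C10 and O1, and an open-chain imidoylketene.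

Two bonds are gone: N8-C10 breaks and C10-C4 breaks, so the ring is open and C10 is bonded to O1 alone. No bond on the right joins two atoms that were unbonded on the left; what the right-hand side has new are changed orders between atoms already bonded. N8-C2 rises to a double bond, C4-C7 rises to a double bond, C7-C2 drops to a single bond, and C10-O1 rises to a triple bond.

The one group that differs is on C2: a trifluoromethyl group in the trifluoromethyl member, an isopropoxy group, bonded through its oxygen, in the isopropoxy member. It is on C2 on both sides, directly on an atom whose bonds N8-C2 and C7-C2 change, and next to N8, one end of the broken N8-C10.

The level B3LYP-D3(BJ)/def2-SVP and electronic energy are common to the four reaction energies; the structures of reactants and products were optimised once, in the gas phase, and both media use them; lower means more negative or less positive, and a lower member is named only where the two differ by more than 1.0 kcal/mol; for both members the reaction energy is taken between the separate, relaxed molecules of the two sides, right-hand side less left-hand side.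

In the gas phase, 35.2 kcal/mol is computed as the reaction energy of the trifluoromethyl member, 41.4 kcal/mol as that of the isopropoxy member; the two differ by 6.2 kcal/mol, with the trifluoromethyl member the lower.

The trifluoromethyl member has a reaction energy of 37.2 kcal/mol in a conductor-like polarizable continuum model of toluene, the isopropoxy member one of 44.1 kcal/mol, so that the trifluoromethyl member lies 6.9 kcal/mol lower.

The difference, the isopropoxy member's reaction energy less the trifluoromethyl member's, is what a formal exchange would cost or give: the isopropoxy member's reaction forwards together with the trifluoromethyl member's backwards.

As the medium changes, the trifluoromethyl member's reaction energy shifts by +2.0 kcal/mol, the isopropoxy member's by +2.7 kcal/mol; the difference between the two changes by 0.7 kcal/mol, from +6.2 kcal/mol to +6.9 kcal/mol.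

The count for this class covers 202 pairs built from 139 reactions: a reaction energy shifts by 2.3 kcal/mol in the median, a difference by 0.4 kcal/mol (sizes only); eight in ten differences change by 0.8 kcal/mol at most; 150 pairs can be ranked in the gas phase, and in the conductor-like model of toluene the ranking is unchanged in 139, reversed in none and lost, as too close, in 11; this pair is part of that count.

Looking ahead to the next pair of this class, the difference in the gas phase serves as the estimate in the conductor-like model of toluene, to within 0.8 kcal/mol eight times out of ten; the lower member stays the lower in 139 of 150 pairs that can be ranked; single reaction energies are shifted at least twice as much, 2.3 kcal/mol against 0.4 kcal/mol in the median; the accuracy of the continuum model is not what these counts test.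

For this pair the rule is off by 0.7 kcal/mol, a miss within the 0.8 kcal/mol that covers eight pairs in ten; the trifluoromethyl member stays the lower member, in the gas phase and in the conductor-like model of toluene.

How often such an estimate holds was counted on some computed cases of the class; for further cases it may hold less often.

On the same geometries the more reliable ωB97M-V/def2-TZVP gives gas-phase reaction energies of +24.4 kcal/mol for the trifluoromethyl member and +30.3 kcal/mol for the isopropoxy member.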